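Which bonds have to be made and broken, by atom label, in `C[C:1](N[C:7](=O)[NH2:6])=[CH2:9]>>C[C:1]1([CH2:9][NH2:6])N[C:7]1=O`? This step is classed by the bonds that change in it: a carbon-carbon bond forms, a carbon-nitrogen bond forms, a carbon-nitrogen bond breaks and a carbon-carbon double bond becomes a single bond; the other members are steps that start from one molecule, taken from two public data sets and computed anew, that share this pattern. Membership goes by the changing bonds and by which of them share an atom, not by what else the molecule bears; the largest member has 10 non-hydrogen atoms.

What are you looking at in the reactant? It is a urea, `[CH2:9]=[C:1](C)N[C:7]([NH2:6])=O`. Its carbonyl carbon C7 carries the oxygen, the amino nitrogen N6 and a second nitrogen, which bears one hydrogen and links C7 to C1. C1 is an alkene carbon: it bears that linking nitrogen and a methyl group, and it is double-bonded to C9, the methylene end of the alkene.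

Now the changes, atom by atom. C7-N6 breaks, which takes the amino nitrogen off the carbonyl carbon. N6-C9 forms, which puts that nitrogen on the methylene end. C7-C1 forms, joining the carbonyl carbon to the alkene carbon. C1-C9 drops to a single bond. At the saddle point the reacting atoms C7, N6, C9 and C1 form a ring of four atoms.

What is new in the product, `C[C:1]1([CH2:9][NH2:6])N[C:7]1=O`? It has a ring of three atoms: C1, C7 and the linking nitrogen. C1 now carries an aminomethyl arm, C9 bearing N6, beside its methyl group.

Gas phase, electronic energies, barriers from the minimum at the reactant end of the path; the geometries come from B3LYP-D3(BJ)/def2-SVP. Between M06-2X/def2-TZVP and ωB97M-V/def2-TZVP this step's barrier moves by -0.9 kcal/mol: from 89.7 kcal/mol to 88.8 kcal/mol. Eight of ten of the 182 steps of its class computed alike show a move between -2.2 kcal/mol and -0.2 kcal/mol, with a median of -1.1 kcal/mol: this step lies inside that span. Take the barrier at M06-2X/def2-TZVP of a next step computed alike and add the median of its class; the barrier at ωB97M-V/def2-TZVP should lie within 1.1 kcal/mol of that: of the steps counted, eight of ten or more bear that out. With nothing added this step's barriers at M06-2X/def2-TZVP and at ωB97M-V/def2-TZVP lie 0.9 kcal/mol apart; once the median is added the distance is 0.2 kcal/mol (the sum: 88.6 kcal/mol): within the allowance. This step belongs to the 182 steps counted.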